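The forecaster had what a chemist has on a sketch pad: the drawn structures, the bonds that change, the level and the medium. It could see no energy, no length and no bond order from the calculation. The step on the page runs `O=[N+]([O-])c1ccc([C:4]2=[CH:6][C@@H:1]3[C:9](=O)[O:2][C@H:5]2[CH:3]=[CH:10]3)cc1>>O=[C:9]=[O:2].O=[N+]([O-])c1ccc(-[c:4]2[cH:5][cH:3][cH:10][cH:1][cH:6]2)cc1`. As drawn, from left to right, this step is a retro-Diels-Alder loss of carbon dioxide from the bicyclic adduct of a 2-pyrone and an alkyne.

Start with the left side. The lactone is a bridged bicycle. Its carbon ring runs C1, C6, C4, C5, C3, C10 and back to C1. C6-C4 and C10-C3 are drawn as double bonds. The nitrophenyl group stands on C4, and it stays bonded there through the whole step. C1 and C5 are the bridgeheads, and the lactone unit spans them: C9 carries the carbonyl oxygen and is bonded to C1, while O2 links C9 to C5. On the right stand carbon dioxide and a benzene ring that still carries the nitrophenyl group on C4. The drawing leaves the nitro group untouched. C1-C9 and C5-O2 break, and O2-C9 rises to a double bond, so C9 leaves with both of its oxygens.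

From that drawing, the forecaster reasoned that a new benzene ring and a very stable small molecule would make the step strongly exothermic. The transition state should therefore lie early, with the two breaking bonds only moderately stretched. The barrier should also stay below that of an ordinary cycloreversion of a carbocyclic bicycle. The forecaster expected the two bonds to stretch by unequal amounts. The forecaster reasoned that stretching C5-O2 would put partial positive charge on C5 and partial carboxylate character on the departing fragment. The forecaster judged that charge comfortable on a carbon it mistakenly took to be conjugated through C4 with the nitrophenyl ring; C4 is the middle carbon of an allyl unit, so the charge can spread to C6 and C10 but not into that ring. Stretching C1-C9 would instead put negative charge on a carbon and positive charge on the acyl carbon, and the forecaster thought that polarisation less comfortable. It concluded that the carbon-oxygen bond should be the longer one at the transition state.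

Energy comes first. Energies are given in electronic energy at PBE0-D3(BJ)/def2-TZVP//B3LYP-D3(BJ)/def2-SVP in the gas phase, unless something else is named, and a barrier is counted from the minimum at the reactant end of the path. The path runs in one stage, through a transition state with a single imaginary frequency of 601i cm-1. Getting over that transition state takes a barrier of 17.1 kcal/mol in electronic energy above the minimum at the reactant end of the path at PBE0-D3(BJ)/def2-TZVP//B3LYP-D3(BJ)/def2-SVP in the gas phase. The blind forecast of 22.0 kcal/mol for the barrier in electronic energy above the minimum at the reactant end of the path at PBE0-D3(BJ)/def2-TZVP//B3LYP-D3(BJ)/def2-SVP in the gas phase lies 4.9 kcal/mol over the calculated value. The full step carries a reaction energy in electronic energy between the minima at the two ends of the path at PBE0-D3(BJ)/def2-TZVP//B3LYP-D3(BJ)/def2-SVP in the gas phase that comes to -48.2 kcal/mol.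

Then the geometry, beginning with the carbon-carbon link to the bridge. The optimised structures have a C1-C9 distance of 1.55 Å at the reactant end of the path and a C1-C9 distance of 1.76 Å at the transition state. The forecast of 2.05 Å for C1-C9 is 0.29 Å longer than the calculated value. Now the carbon-oxygen link, at the same two points of the path. Here the structures have a C5-O2 distance of 1.46 Å at the reactant end of the path and a C5-O2 distance of 1.91 Å at the transition state. The forecast of 2.15 Å for C5-O2 is 0.24 Å longer than the calculated value.

Bond orders come next. The bond orders are of Wiberg's kind, in the IAO basis and the charges are IAO charges, at B3LYP-D3(BJ)/def2-SVP. The two breaking bonds appear as C1-C9 with a bond order of 0.63 at the transition state and C5-O2 with a bond order of 0.46. Around the bridge and the ring stand O2-C9 with a bond order of 1.40, C6-C4 with a bond order of 1.63 and C10-C3 with a bond order of 1.71. The motion across the barrier involves both breaking bonds: of the stretching of the two breaking bonds in the imaginary mode, C1-C9 makes up 48%. C1-C9 has covered 30% of the way to its product bond order at the transition state, and C5-O2 has covered 48% of the way to its product bond order. The two breaking bonds have made 39% of their change in bond order on average. At the transition state, C5-O2 is further along than C1-C9. The blind forecast that the transition state would be early holds: the transition state is early.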